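The forecaster started from the drawn step: `COC(=O)[C:8]1=[C:7](C(F)(F)F)[C@@H:5]2[C:4](=O)[O:10][C@H:2]1[CH:9]=[CH:11]2>>O=[C:4]=[O:10].COC(=O)[c:8]1[cH:2][cH:9][cH:11][cH:5][c:7]1C(F)(F)F`. It thought that the lactone bridge between C5 and C2 would leave as carbon dioxide, and that the remaining six carbons would close up into a benzene ring.

Read from the structures, the reactant holds a ring of six carbons with two double bonds. These double bonds lie between C7 and C8 and between C9 and C11. The ester group sits on C8 and the trifluoromethyl group on C7. A bridge of C4 and O10 spans the ring: C4 carries a carbonyl oxygen and is bonded to C5, while O10 is bonded to C2. Two bonds break, C5-C4 and C2-O10, and the link between C4 and O10 stays, so these atoms leave with the carbonyl oxygen. The step drawn here, read from left to right, is a retro-Diels-Alder loss of carbon dioxide from the bicyclic adduct of a 2-pyrone and an alkyne.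

The forecaster reasoned that the new benzene ring and the very stable carbon dioxide should both favour the products. It inferred a large driving force from this. With so strong a driving force, the transition state should stand early on the path. The forecaster assumed that the ester and trifluoromethyl groups would ease the rupture of the bridge only slightly, since the reacting bonds would stand one atom away from them. It also assumed that the forming benzene ring would help the bridge to leave, and it judged the height of the barrier accordingly. For the geometry, the forecaster thought the carbon-oxygen bond C2-O10 intrinsically weaker than the carbon-carbon bond C5-C4. A carbon-carbon bond would need to be pulled longer before it truly broke, so C5-C4 should stand longer than C2-O10 at the transition state.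

For the energies of this step, unless something else is named, an energy here is an electronic energy at ωB97M-V/def2-TZVP on geometries from B3LYP-D3(BJ)/def2-SVP in the gas phase, and a barrier is counted from the minimum at the reactant end of the path. Over the whole step the calculation arrives at a reaction energy of -49.5 kcal/mol in electronic energy between the minima at the two ends of the path at ωB97M-V/def2-TZVP//B3LYP-D3(BJ)/def2-SVP in the gas phase. The surrounding medium is the next question for the climb. Going from the gas phase to the SMD (solvation model based on density) continuum model of acetonitrile at B3LYP-D3(BJ)/def2-SVP, in electronic energy, moves the barrier, counted from the reactant at its lowest located minimum, by 0.2 kcal/mol, which counts as about the same. Going from the gas phase to the SMD (solvation model based on density) continuum model of toluene at B3LYP-D3(BJ)/def2-SVP, in electronic energy, moves the barrier, counted from the reactant at its lowest located minimum, by 0.1 kcal/mol, which counts as about the same. The height of the climb itself depends on the method applied to the same structures. With the saddle point and the minima on both sides kept as optimised at B3LYP-D3(BJ)/def2-SVP, the barrier in electronic energy above the minimum at the reactant end of the path in the gas phase comes to 15.2 kcal/mol at B3LYP-D3(BJ)/def2-SVP, 14.9 kcal/mol at B3LYP/6-31G(d), 18.7 kcal/mol at ωB97X-D/6-311+G(d,p), 19.0 kcal/mol at ωB97X-D/def2-TZVP and 19.8 kcal/mol at ωB97M-V/def2-TZVP. The blind forecast of 25.0 kcal/mol for the barrier in electronic energy above the minimum at the reactant end of the path at ωB97M-V/def2-TZVP//B3LYP-D3(BJ)/def2-SVP in the gas phase came out 5.2 kcal/mol too high.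

The geometry of the bridge comes next, beginning with its carbon-carbon bond. The optimised structures have C5-C4 measuring 1.56 Å at the reactant end of the path and C5-C4 measuring 1.80 Å at the transition state. The forecast of 2.25 Å for C5-C4 came out 0.45 Å too long. The carbon-oxygen bond of the bridge appears in the same two structures, with C2-O10 measuring 1.46 Å at the reactant end of the path and C2-O10 measuring 1.89 Å at the transition state. The forecast of 2.05 Å for C2-O10 came out 0.16 Å too long. The guess that C5-C4 would stand longer than C2-O10 at the transition state does not hold: C2-O10 is the longer bond there.

Bond orders describe the electronic side of the same saddle point. The bond orders are of Wiberg's kind, in the IAO basis and the charges are IAO charges, at B3LYP-D3(BJ)/def2-SVP. The bridge there shows a C5-C4 bond order of 0.59 at the transition state and a C2-O10 bond order of 0.47. Within the ring of six carbons, the computed structure has a C11-C9 bond order of 1.71 and a C7-C8 bond order of 1.59. The other ring bonds stand at a C5-C11 bond order of 1.11, a C5-C7 bond order of 1.12 and a C9-C2 bond order of 1.17. The list of ring bonds closes with a C2-C8 bond order of 1.13. The departing unit has an O10-C4 bond order of 1.42.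

The same orders can be counted as progress between the two ends of the path. C5-C4 has made 33% of its change in bond order, and C2-O10 has made 48% of its change in bond order. The two breaking bonds have made 41% of their change in bond order on average, alongside a synchronicity of 0.82 at the transition state. Along the path the bonds change in one stage. On the place of the saddle point along the path: the blind forecast that the transition state would be early does not hold: the transition state is central.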